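`CC(C)[N:9]=[N+:8]=[N-:6].C[C:2](C)=[CH:7][N+](=O)[O-]`

Which quantity changes along with the barrier when the group on N9 of an azide is varied in its addition to the alkene `C[C:2](C)=[CH:7][N+](=O)[O-]`?

Read the alkene first: C2 carries two methyl groups, C7 carries one hydrogen and the nitro group, and a double bond joins the two carbons. In the azide `CC(C)[N:9]=[N+:8]=[N-:6]` the three nitrogens run in a chain N9, N8, N6. The isopropyl group sits on N9, and N6 is the bare end of the chain. The reaction as drawn for this member is `CC(C)[N:9]=[N+:8]=[N-:6].C[C:2](C)=[CH:7][N+](=O)[O-]>>CC(C)[N:9]1[N:8]=[N:6][C@H:7]([N+](=O)[O-])[C:2]1(C)C`. Two bonds form, N9-C2 and N6-C7, and C2-C7 and N8-N9 each drop to a single bond. The product `CC(C)N1N=N[C@H]([N+](=O)[O-])C1(C)C` holds a five-membered ring of three nitrogens and two carbons. Every member forms this ring from the alkene as drawn.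

What differs is the group on N9, bonded directly to a reacting atom. The isopropyl member has a saturated carbon on N9. The six other members have a phenyl ring on N9, and these divide by the place of their substituents. In the 4-fluorophenyl, 4-chlorophenyl and 4-cyanophenyl members, such as `N#Cc1ccc([N:9]=[N+:8]=[N-:6])cc1`, the one substituent stands on the ring carbon opposite the carbon bonded to N9. In the 3-fluorophenyl and 3-cyanophenyl members, such as `N#Cc1cccc([N:9]=[N+:8]=[N-:6])c1`, it stands on a ring carbon two bonds away from that carbon. The pentafluorophenyl member `[N-:6]=[N+:8]=[N:9]c1c(F)c(F)c(F)c(F)c1F` carries fluorine on all five remaining ring carbons, two of them directly beside the carbon bonded to N9.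

How high are the barriers? For the energies, what follows is electronic energy at ωB97M-V/def2-TZVP on geometries from B3LYP-D3(BJ)/def2-SVP in the gas phase, with each barrier counted from the separated molecules, wherever nothing else is named. Start with the isopropyl group and a phenyl ring bearing one fluorine: the barrier in electronic energy above the separated molecules at ωB97M-V/def2-TZVP//B3LYP-D3(BJ)/def2-SVP in the gas phase for the isopropyl member, 17.8 kcal/mol, and that for the 4-fluorophenyl member, 18.0 kcal/mol, are about the same. Moving to the two rings with a cyano group, the barrier in electronic energy above the separated molecules at ωB97M-V/def2-TZVP//B3LYP-D3(BJ)/def2-SVP in the gas phase for the 3-cyanophenyl member, 18.5 kcal/mol, and that for the 4-cyanophenyl member, 19.2 kcal/mol, are about the same. For the ring with chlorine beside the ring with five fluorines, the barrier in electronic energy above the separated molecules at ωB97M-V/def2-TZVP//B3LYP-D3(BJ)/def2-SVP in the gas phase for the 4-chlorophenyl member, 18.4 kcal/mol, is higher than that for the pentafluorophenyl member, 16.8 kcal/mol. The calculation adds a barrier for the 3-fluorophenyl member of 18.6 kcal/mol in electronic energy above the separated molecules at ωB97M-V/def2-TZVP//B3LYP-D3(BJ)/def2-SVP in the gas phase. Across all seven it finds a range of 2.4 kcal/mol between the lowest and the highest value of the barrier in electronic energy above the separated molecules at ωB97M-V/def2-TZVP//B3LYP-D3(BJ)/def2-SVP in the gas phase in the series.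

Turning to the saddle point itself, bond orders are Wiberg bond orders in the IAO basis and charges are IAO charges, at B3LYP-D3(BJ)/def2-SVP. The transition state is early in all seven members. How long are the two new bonds there? For N9-C2, in rising order of the length of N9-C2 at the transition state: the isopropyl member, 2.07 Å; the 3-fluorophenyl member, 2.11 Å, and the 4-chlorophenyl member, 2.11 Å, and the 4-fluorophenyl member, 2.11 Å, and the 3-cyanophenyl member, 2.12 Å, and the 4-cyanophenyl member, 2.13 Å, and the pentafluorophenyl member, 2.13 Å, about the same. For N6-C7, in rising order of the length of N6-C7 at the transition state: the 4-cyanophenyl member, 2.10 Å, and the pentafluorophenyl member, 2.10 Å, and the 3-cyanophenyl member, 2.11 Å, and the 3-fluorophenyl member, 2.11 Å, and the 4-chlorophenyl member, 2.11 Å, and the 4-fluorophenyl member, 2.12 Å, about the same; the isopropyl member, 2.17 Å. Taking the two bonds of one member against each other, N6-C7 at the transition state of the isopropyl member, 2.17 Å, is longer than N9-C2, 2.07 Å. In the ring with five fluorines, N9-C2 at the transition state of the pentafluorophenyl member, 2.13 Å, and N6-C7, 2.10 Å, are about the same, and N6-C7 and N9-C2 are about equally far along at the transition state of the pentafluorophenyl member.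

What of the charge at the end of the azide chain? For three members with different groups on N9, the optimised structures carry a charge of -0.15 e on N6 at the transition state of the isopropyl member, a charge of -0.13 e on N6 at the transition state of the 4-fluorophenyl member and a charge of -0.11 e on N6 at the transition state of the pentafluorophenyl member.

The remaining quantity is the energy of the whole reaction, from the two separate reactants to the ring. In rising order of the reaction energy in electronic energy between the separate, relaxed molecules of the two sides at ωB97M-V/def2-TZVP//B3LYP-D3(BJ)/def2-SVP in the gas phase: the isopropyl member, -28.6 kcal/mol, and the pentafluorophenyl member, -28.3 kcal/mol, about the same; the 3-cyanophenyl member, -26.7 kcal/mol, and the 4-fluorophenyl member, -26.6 kcal/mol, and the 3-fluorophenyl member, -26.4 kcal/mol, and the 4-chlorophenyl member, -26.4 kcal/mol, and the 4-cyanophenyl member, -26.2 kcal/mol, about the same.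

Does the reaction energy go along with the barrier here?

Among the seven members, in every pair that differs in both, the lower barrier in electronic energy above the separated molecules at ωB97M-V/def2-TZVP//B3LYP-D3(BJ)/def2-SVP in the gas phase goes with the lower reaction energy between the separate, relaxed molecules of the two sides; in one further pair the barrier differs though the reaction energy does not.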